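`CC[C:2]#[N+:7][CH2-:3].C1C[CH:6]=[CH:5]O1`

The bonds to make are C2-C5 and C3-C6, in `CC[C:2]#[N+:7][CH2-:3].C1C[CH:6]=[CH:5]O1>>CC[C:2]1=[N:7][CH2:3][C@H:6]2CCO[C@@H:5]12`, and the drawing marks none for breaking. As drawn, from left to right, this step is a 1,3-dipolar cycloaddition of a nitrile ylide to an alkene.

Let us walk round the left-hand molecule on the board. In `CC[C:2]#[N+:7][CH2-:3]` the ethyl group stands on C2, C2 is joined to N7, and N7 is joined to the methylene end C3. The formal positive charge stands on N7 and the formal negative charge on C3. C2 and C3 are the two ends of the three-atom chain C2, N7, C3.

Then the right-hand molecule, `C1C[CH:6]=[CH:5]O1`, a ring with one oxygen, in which C5 and C6 are the two doubly bonded carbons. C5 carries the ring oxygen, and C6 carries a ring methylene group.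

Now we read across to `CC[C:2]1=[N:7][CH2:3][C@H:6]2CCO[C@@H:5]12`. C5 has gained C2 as a neighbour, C6 has gained C3, C2-N7 drops from a triple to a double bond, and C5-C6 drops to a single bond. The new ring runs through C2, N7, C3, C6 and C5, and it shares C5 and C6 with the oxygen ring. The ethyl group stays on C2, and every hydrogen stays on the atom that carries it in the drawing. The ring oxygen takes part in none of the bonds that form.

We now walk the path from the reactant end, and two conventions go on the board. Throughout, energies are given in electronic energy at B3LYP-D3(BJ)/def2-SVP in the gas phase and a barrier is counted from the complex of the two partners, unless something else is named. Where we quote them, bond orders are Wiberg bond orders in the IAO basis.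

Look at the gap between C2 and C5 and the gap between C3 and C6: at 3% of the stretch of the path in which the bonds change, the electronic energy at B3LYP-D3(BJ)/def2-SVP in the gas phase is 7.3 kcal/mol above the complex of the two partners, with C2-C5 at 2.67 Å (bond order 0.06), C3-C6 at 2.95 Å (0.05).

Where does the transition state lie? The transition state is reached at 34% of the stretch of the path in which the bonds change.

How high does that point stand? The calculation gives an 11.6 kcal/mol barrier above the complex of the two partners, in electronic energy at B3LYP-D3(BJ)/def2-SVP in the gas phase. Beside it stands a 12.7 kcal/mol barrier above the complex of the two partners, in electronic energy at ωB97M-V/def2-TZVP//B3LYP-D3(BJ)/def2-SVP in the gas phase.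

How far have the forming bonds come at that point, on the scale of bond order? At the transition state the two forming bonds stand, on average, at 24% of their change in bond order; under 40% counts as early and over 60% as late, so it is early; the per cent of the stretch measures something else, the place on the way. Along the path the bonds change in one stage.

Back to the same four carbons, C2, C5, C3 and C6: at 98% of the stretch of the path in which the bonds change, the electronic energy at B3LYP-D3(BJ)/def2-SVP in the gas phase is 49.5 kcal/mol below the complex of the two partners, with C2-C5 at 1.75 Å (bond order 0.87), C3-C6 at 1.63 Å (0.96).

The point at 98% of that stretch is not the path's end: its energy stands 16.1 kcal/mol above the minimum at the product end of the path. The step as a whole comes to a reaction energy of -65.6 kcal/mol between the minima at the two ends of the path, in electronic energy at B3LYP-D3(BJ)/def2-SVP in the gas phase. With the geometries unchanged, a better level, ωB97M-V/def2-TZVP, gives this step a reaction energy of -73.7 kcal/mol.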